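Which bonds are made and broken in `O=[S@:9]1[CH2:8][C:5](c2ccccc2F)=[CH:2][CH2:1][O:4]1>>O=[S:9]=[O:4].Fc1ccccc1[C:5](=[CH2:8])[CH:2]=[CH2:1]`, and what about its barrier?

The step drawn here, read from left to right, is a retro-hetero-Diels-Alder loss of sulfur dioxide from a sultine to a diene.

Start with the two bonds that break, C8-S9 and C1-O4. Each of them is a single bond that ties the sulfur-oxygen unit to the carbon chain, and each has to go for the two products to separate.

Now look at the reactant, `O=[S@:9]1[CH2:8][C:5](c2ccccc2F)=[CH:2][CH2:1][O:4]1`. It is a six-membered ring, and going round it you meet S9, C8, C5, C2, C1 and O4. S9 carries one further oxygen outside the ring, drawn with a double bond, and the drawing fixes the configuration at this sulfur. Inside the ring, S9 is bonded to O4 and to C8. C8 is a methylene group between S9 and C5, and C1 is a methylene group between C2 and O4. C5 and C2 share the ring's double bond. C2 bears one hydrogen, and C5 bears a phenyl ring with fluorine on the ring carbon next to the point of attachment. None of the bonds in that fluorinated ring changes.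

With C8-S9 and C1-O4 gone, the ring is open and there are two molecules. In sulfur dioxide, `O=[S:9]=[O:4]`, O4-S9 rises to a double bond, and S9 now bears two double bonds to oxygen and no carbon. In the diene, `[CH2:1]=[CH:2][C:5](=[CH2:8])c1ccccc1F`, C8-C5 rises to a double bond, C2-C1 rises to a double bond, and C5-C2 drops to a single bond. C8 and C1 are now methylene ends.

Counted from the reactant at its lowest located minimum: electronic energies, gas phase, geometries from B3LYP-D3(BJ)/def2-SVP throughout. The transition state computed for this step is the exo one; the endo one lies lower in energy. This step's barrier is 21.8 kcal/mol at B3LYP-D3(BJ)/def2-SVP and 26.6 kcal/mol at ωB97M-V/def2-TZVP: it moves by +4.8 kcal/mol. The 105 steps of its class computed alike show +4.9 kcal/mol in the median for that change, eight of ten between +3.5 kcal/mol and +7.6 kcal/mol: this step lies inside that span. In eight of ten or more of these steps the class's median, added to the barrier at B3LYP-D3(BJ)/def2-SVP, gave the barrier at ωB97M-V/def2-TZVP to within 2.7 kcal/mol: on a next step of the class computed alike allow for that much. For this step too the sum came within the allowance: 26.7 kcal/mol, 0.1 kcal/mol from its barrier at ωB97M-V/def2-TZVP; without the median added the miss is 4.8 kcal/mol; this step is itself among the 105 steps counted.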